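Student: How high is the barrier when this azide meets this alkene, and where on the path does the transition state lie?

Tutor: Let us begin at the reactant end, with each partner as drawn and all its bonds in place: `COC(=O)[N:9]=[N+:4]=[N-:1].O=C(C(F)(F)F)[CH:5]=[CH2:8]>>COC(=O)[N:9]1[N:4]=[N:1][C@H:5](C(=O)C(F)(F)F)[CH2:8]1`.

The step drawn here, read from left to right, is a 1,3-dipolar cycloaddition of an azide to an alkene.

Take the azide, `COC(=O)[N:9]=[N+:4]=[N-:1]`. Its three nitrogens form a chain that runs from N9 through N4 to N1. N9 carries the ester group, a carbonyl carbon with a methoxy group on it. N4 bears the formal positive charge and N1 the formal negative charge, and the chain is drawn with two double bonds. Now the alkene, `O=C(C(F)(F)F)[CH:5]=[CH2:8]`. C8 is the methylene end. C5 carries one hydrogen and a carbonyl group, and that carbonyl group in turn carries the trifluoromethyl group. C8 and C5 are joined by a double bond.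

Next read the right-hand side, `COC(=O)[N:9]1[N:4]=[N:1][C@H:5](C(=O)C(F)(F)F)[CH2:8]1`. N9 is bonded to C8 and N1 is bonded to C5, so a ring closes, made of the three nitrogens and the two alkene carbons. Two bonds form, N9-C8 and N1-C5. C8-C5 drops to a single bond, and N9-N4 drops to a single bond. N9 keeps its ester group, C5 keeps its carbonyl group, and the formal charges of the azide are gone from the drawing.

That gives two distances to watch along the path, N9-C8 and N1-C5. For these bonds, the bond orders are of Wiberg's kind, in the IAO basis. As for the energies, the setting, unless another is named: electronic energy, B3LYP-D3(BJ)/def2-SVP, the gas phase, with a barrier measured from the complex of the two partners.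

Where on the path does the transition state lie? The transition state comes at 47% of the stretch of the path in which the bonds change. Look there at N9 and C8, and at N1 and C5: once 47% of the stretch of the path in which the bonds change lies behind, the electronic energy at B3LYP-D3(BJ)/def2-SVP in the gas phase has come to 16.7 kcal/mol above the complex of the two partners; N9-C8 measures 2.01 Å (bond order 0.40), N1-C5 measures 2.33 Å (0.27). At this transition state the reacting atoms form a ring of five atoms, and its shape is s-cis: the non-reacting carbonyl group on C5 has its oxygen on the same side of its bond to C5 as the double bond C8-C5.

How much of their change have the two forming bonds made at that point? At the transition state the two forming bonds stand, on average, at 35% of their change in bond order; under 40% counts as early and over 60% as late, so it is early; the per cent of the stretch measures something else, the place on the way.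

How high is the barrier? The calculation gives a barrier of 16.7 kcal/mol above the complex of the two partners, in electronic energy at B3LYP-D3(BJ)/def2-SVP in the gas phase. Right beside it stands a barrier of 21.1 kcal/mol above the complex of the two partners, in electronic energy at ωB97M-V/def2-TZVP//B3LYP-D3(BJ)/def2-SVP in the gas phase.

The path runs in one stage.

Look once more at N9-C8 and N1-C5: once 98% of the stretch of the path in which the bonds change lies behind, the electronic energy at B3LYP-D3(BJ)/def2-SVP in the gas phase has come to 11.4 kcal/mol below the complex of the two partners; N9-C8 measures 1.50 Å (bond order 0.93), N1-C5 measures 1.65 Å (0.86).

At 98% of that stretch the path is not yet at its end: the energy there lies 4.9 kcal/mol above the minimum at the product end of the path.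

In the calculation, the step has a reaction energy that comes to -16.3 kcal/mol between the minima at the two ends of the path, in electronic energy at B3LYP-D3(BJ)/def2-SVP in the gas phase.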